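`C[N-:7][N+:9]#[C:4]C(F)(F)F.CC[C:2]#[C:1]C`

Two new bonds have to be made: C4-C2 forms, and N7-C1 forms. The partners are `C[N-:7][N+:9]#[C:4]C(F)(F)F` and `CC[C:2]#[C:1]C`. C4 carries the trifluoromethyl group and N7 a methyl group, with N9 between them. On the alkyne, C2 carries the ethyl group and C1 a methyl group.

What closes when both bonds are in place? C4, N9 and N7 are linked in one partner, C2 and C1 in the other, so a ring results, and the product is `CC[c:2]1[c:4](C(F)(F)F)[n:9][n:7](C)[c:1]1C`. At the transition state the reacting atoms form a ring of five atoms.

How high does the saddle point lie, and is there one answer to that? An energy needs a convention: the level is ωB97M-V/def2-TZVP//B3LYP-D3(BJ)/def2-SVP in the gas phase and the energies are given in electronic energy, unless something else is named; a barrier is counted from the separated molecules. On that footing the calculation finds a barrier of 10.0 kcal/mol in electronic energy above the separated molecules at ωB97M-V/def2-TZVP//B3LYP-D3(BJ)/def2-SVP in the gas phase.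

What does the zero-point energy do to this figure? The frequencies say that going from electronic energy to electronic energy with zero-point energy at B3LYP-D3(BJ)/def2-SVP in the gas phase moves the barrier, counted from the separated molecules, by 0.8 kcal/mol, which counts as about the same. The same saddle point then shows a barrier of 10.8 kcal/mol in electronic energy with zero-point energy above the separated molecules at ωB97M-V/def2-TZVP//B3LYP-D3(BJ)/def2-SVP in the gas phase.

And the thermal terms of the enthalpy? Here going from electronic energy to enthalpy at B3LYP-D3(BJ)/def2-SVP in the gas phase moves the barrier, counted from the separated molecules, by 0.3 kcal/mol, which counts as about the same. The result is a barrier of 10.4 kcal/mol in enthalpy above the separated molecules at ωB97M-V/def2-TZVP//B3LYP-D3(BJ)/def2-SVP in the gas phase.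

What happens on the way to the free energy? In the harmonic treatment, going from electronic energy to free energy (harmonic, 1 atm) at B3LYP-D3(BJ)/def2-SVP in the gas phase raises the barrier, counted from the separated molecules, by 15.7 kcal/mol. Quoted that way, the step has a barrier of 25.8 kcal/mol in free energy (harmonic, 1 atm) above the separated molecules at ωB97M-V/def2-TZVP//B3LYP-D3(BJ)/def2-SVP in the gas phase.

How are the softest vibrations to be handled? In the treatment after Grimme the entropy of each vibration is placed between that of a harmonic oscillator and that of a free rotor, closer to the rotor the softer the vibration is, while zero-point energy and enthalpy stay harmonic. With it, going from electronic energy to free energy (low modes after Grimme, 1 atm) at B3LYP-D3(BJ)/def2-SVP in the gas phase raises the barrier, counted from the separated molecules, by 15.1 kcal/mol. The computed value becomes a barrier of 25.2 kcal/mol in free energy (low modes after Grimme, 1 atm) above the separated molecules at ωB97M-V/def2-TZVP//B3LYP-D3(BJ)/def2-SVP in the gas phase.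

Which standard state is meant? For the other one, with the same handling of the soft vibrations, going from electronic energy to free energy (low modes after Grimme, 1 M) at B3LYP-D3(BJ)/def2-SVP in the gas phase raises the barrier, counted from the separated molecules, by 13.2 kcal/mol, and the step shows a barrier of 23.3 kcal/mol in free energy (low modes after Grimme, 1 M) above the separated molecules at ωB97M-V/def2-TZVP//B3LYP-D3(BJ)/def2-SVP in the gas phase. With all vibrations harmonic, the optimised structures yield a barrier of 23.9 kcal/mol in free energy (harmonic, 1 M) above the separated molecules at ωB97M-V/def2-TZVP//B3LYP-D3(BJ)/def2-SVP in the gas phase.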